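The reactant `N[N:9]1[NH:7][CH:1]2[O:3][CH:5]12` is built from two small rings. N9, N7, C1 and C5 make up a four-membered ring, and O3 bridges C1 and C5 to give a three-membered ring that shares the carbon-carbon edge. N9 carries an exocyclic amino group, N7 carries one hydrogen, and each of the two carbons carries one hydrogen. C1 thus sits between N7 and O3, while C5 sits between N9 and O3. The product `[NH2+]=[N:9][NH:7]/[CH:1]=[CH:5]/[O-:3]` is an open chain with a formal positive charge on the terminal nitrogen and a formal negative charge on O3. Two ring bonds are cut on the way. N9-C5 breaks, which opens the four-membered ring. C1-O3 breaks, which opens the three-membered ring and leaves O3 attached to C5 alone. The carbon-carbon link, single in the reactant, is drawn double in the product, and the same goes for the bond between N9 and the terminal nitrogen. The reacting atoms form a ring of five atoms at the transition state.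

From the structures alone, the forecaster reasoned that the oxygen would leave C1 as an alkoxide with direct help from the lone pair on the neighbouring N7. The forecaster thought that the bond from N9 to C5 would need a push from the exocyclic amino group to build up. It therefore expected the carbon-oxygen cleavage to come first and the carbon-nitrogen cleavage to come afterwards, and it expected a path in two recognisable stages through a single saddle point. For the height of the barrier, the forecaster argued that the opening of both small rings should help, while the separation of charge in the open chain should cost energy. The forecaster concluded that this balance would leave the transition state central.

The path can now be followed from the reactant end. On the conventions, what follows is electronic energy at B3LYP-D3(BJ)/def2-SVP in the gas phase wherever nothing else is named, with each barrier counted from the minimum at the reactant end of the path, and by bond order is meant the Wiberg bond order in the IAO basis. The place to look at the start is the three-membered ring: at 25% of the stretch of the path in which the bonds change the electronic energy at B3LYP-D3(BJ)/def2-SVP in the gas phase is 14.7 kcal/mol above the minimum at the reactant end of the path, with N9-C5 at 1.58 Å (bond order 0.81), C1-O3 at 1.95 Å (0.49). Where along this stretch is the top of the profile reached? In the calculation the transition state comes at 37% of the stretch of the path in which the bonds change. The climb to that point amounts to a barrier of 15.8 kcal/mol in electronic energy above the minimum at the reactant end of the path at B3LYP-D3(BJ)/def2-SVP in the gas phase. A single-point refinement on the same geometry gives a barrier of 21.6 kcal/mol in electronic energy above the minimum at the reactant end of the path at ωB97M-V/def2-TZVP//B3LYP-D3(BJ)/def2-SVP in the gas phase. As to the height, the blind forecast of 22.0 kcal/mol for the barrier in electronic energy above the minimum at the reactant end of the path at B3LYP-D3(BJ)/def2-SVP in the gas phase lies 6.2 kcal/mol over the calculated value. The blind forecast that the transition state would be central holds: judged by how far the bond changes have come, the transition state is central. The carbon-nitrogen bond is the next part of the molecule to watch: at 50% of the stretch of the path in which the bonds change the electronic energy at B3LYP-D3(BJ)/def2-SVP in the gas phase is 14.8 kcal/mol above the minimum at the reactant end of the path, with N9-C5 at 1.81 Å (bond order 0.54), C1-O3 at 2.24 Å (0.20). Do the two cleavages share one course or take turns? For C1-O3 the computed midpoint is this: C1-O3 is half changed at 24% of the stretch of the path in which the bonds change. For the other bond, N9-C5 is half changed at 53% of that stretch. Regarding the sequence, the blind forecast that C1-O3 would change before N9-C5 along the path holds: along the path C1-O3 changes before N9-C5. There remains the form of the path as a whole: the forecast that the path would run in two stages does not hold: the path runs in one stage.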